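`CC[C:6](/[CH:2]=[N:5]/c1ccccc1OC)=[N+:4]=[N-:7]`

Which bonds, starting from N5-N7, have to be made and broken in `CC[C:6](/[CH:2]=[N:5]/c1ccccc1OC)=[N+:4]=[N-:7]>>CC[c:6]1[cH:2][n:5](-c2ccccc2OC)[n:7][n:4]1`? The step drawn here, read from left to right, is a ring closure of an alpha-diazoimine to a 1,2,3-triazole. The one bond to be made is N5-N7, which joins the imine nitrogen N5 to the terminal nitrogen N7 of the diazo group. No bond has to be broken outright: no pair of atoms bonded on the left comes apart on the right. The left-hand molecule is an open chain. Its diazo unit runs from C6 through N4 to N7, with a positive formal charge drawn on N4 and a negative one on N7. Its imine unit is the double bond N5-C2, and C2 is joined to C6 by the single bond C2-C6. The right-hand molecule is a neutral triazole, a ring of five atoms of which three are nitrogen, drawn with no formal charges. In the form of that ring with localised bonds, N5-C2 and C6-N4 each drop to a single bond and C2-C6 rises to a double bond. C6 carries an ethyl group and C2 one hydrogen. N5 carries an ortho-methoxyphenyl group, whose methoxy group stands on the ring carbon next to the one bonded to N5. N4 and N7 carry no substituent on the right. The two reaction energies told here are taken between the minima at the two ends of the path, as the product side's energy less the reactant side's; energies, geometries and harmonic frequencies alike come from B3LYP-D3(BJ)/def2-SVP, gas phase; in this class one molecule becomes another; 298.15 K, every species an ideal gas at 1 atm; the entropy term means minus the temperature times the entropy of the product side less that of the reactant side, so lost entropy shows as a plus. This step has an electronic reaction energy of -21.3 kcal/mol; in free energy it stands at -17.0 kcal/mol: a correction of +4.3 kcal/mol. Zero-point energy and thermal enthalpy give +1.3 kcal/mol of the correction, the entropy term +3.0 kcal/mol. Leaving the class aside and counting all 676 computed steps in which one molecule becomes another, none larger than 25 non-hydrogen atoms, +0.7 kcal/mol is the median correction, and from -1.7 kcal/mol to +3.7 kcal/mol lie four in five; where no class is known, the rule by the count of molecules adds nothing to the electronic reaction energy; keep a margin of 3.7 kcal/mol. For the 39 steps counted in this class alone the correction has a median of +3.4 kcal/mol and spans +2.9 kcal/mol to +3.9 kcal/mol in four cases of five; the step told here stands over that range. For a further step of the class: add 3.4 kcal/mol to its electronic reaction energy to obtain the one in free energy; margin 0.5 kcal/mol, that range's farthest reach from its median, which covers at least four in five of the counted steps; the two margins come from how far the corrections scatter; the error of the level itself is in neither. On this step the rule by the count of molecules adds nothing: -21.3 kcal/mol against -17.0 kcal/mol computed, 4.3 kcal/mol apart, outside the count's margin of 3.7 kcal/mol. The class's rule yields -21.3 kcal/mol plus 3.4 kcal/mol, that is -17.9 kcal/mol, and leaves 0.9 kcal/mol to the computed -17.0 kcal/mol: outside the class's margin of 0.5 kcal/mol; the nearer estimate is the class's.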